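`C/[N:2]=[N+:5](\C)[N-:8]C1CCC1.Cl[C:9]#[CH:4]`

Could you go through the bonds that are made and broken at N2, N8, C4 and C9 in `C/[N:2]=[N+:5](\C)[N-:8]C1CCC1.Cl[C:9]#[CH:4]>>C[N:2]1[N:5](C)[N:8](C2CCC2)[C:9](Cl)=[CH:4]1`?

As drawn, from left to right, this step is a 1,3-dipolar cycloaddition of an azimine to an alkyne.

Two bonds form, N2-C4 and N8-C9, and none breaks. Start with the azimine, an open chain of three nitrogen atoms. N2 carries a methyl group and a double bond to N5. N5 carries the second methyl group and the formal positive charge. N8 carries the formal negative charge and a cyclobutyl group, a four-membered carbon ring joined through one of its ring carbons. The alkyne has two carbons joined by a triple bond, with a chlorine on C9 and a hydrogen on C4. N2 joins the hydrogen-bearing carbon, and N8 joins the chlorine-bearing carbon. N2-N5 drops to a single bond, and C4-C9 goes from a triple bond to a double bond. The product is a five-membered ring of N2, N5, N8, C9 and C4, with no formal charge on N5 or N8.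

The structures are the gas-phase ones throughout, and a solvent model is laid on them in single-point calculations; the barriers told here are electronic energies, all at B3LYP-D3(BJ)/def2-SVP; every barrier is taken from the separated molecules. The barrier of this step is 14.4 kcal/mol in a conductor-like polarizable continuum model of acetonitrile, 13.2 kcal/mol in the SMD (solvation model based on density) continuum model of acetonitrile; the shift with the change of model is -1.2 kcal/mol. Taking the 418 counted steps of the class together, the median of the shifts is -1.0 kcal/mol, and -1.5 kcal/mol to -0.5 kcal/mol is the span of eight in ten; this step, itself counted, lies within that span. If a further step of this class is in question, to get the barrier in the SMD model of acetonitrile, take 1.0 kcal/mol off the one in the conductor-like model of acetonitrile; the margin on that is 0.5 kcal/mol, the farthest that the span runs from its median; no error of a continuum model is in that margin, only the spread of the shift. On the present step 14.4 kcal/mol less 1.0 kcal/mol comes out at 13.4 kcal/mol, while the SMD model of acetonitrile gives 13.2 kcal/mol, so that 0.2 kcal/mol lies between the two, inside the margin; the barrier in the conductor-like model of acetonitrile, left as it is, lies 1.2 kcal/mol from the value computed in the SMD model of acetonitrile.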